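A: Take `C[N:9]([CH3:1])[CH:4](C)[NH:3]N>>C/[N:9]=[CH:4]/C.N[NH:3][CH3:1]`. The forecaster thought at once of a concerted fragmentation, with a methyl group handed from one nitrogen to the other.

B: What is drawn, atom by atom?

A: N9 carries two methyl groups, C1 among them, and is bonded to C4. C4 also bears a methyl group and N3, and N3 carries the terminal amino nitrogen. C1-N3 forms, C1-N9 and C4-N3 break, and C4-N9 rises to a double bond.

B: What shape did the forecaster give the crossing?

A: The forecaster pictured a four-membered arrangement of N9, C1, N3 and C4, with the methyl carbon bridging the two nitrogens.

B: And what would that arrangement cost?

A: The forecaster reasoned that a migrating carbon must pass through a nearly planar, inverting geometry. It thought such a geometry would sit badly in a ring of four atoms. It also argued that N9, as an amine nitrogen, would be a poor leaving group. The forecaster concluded that there would be little electronic help and that the barrier should suffer for it.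

B: Which lengths did it commit to?

A: The forecaster expected the methyl carbon to sit roughly midway between the two nitrogens, with C1-N9 long. It reasoned that C4-N3 must stretch to let the lone pair on N9 conjugate, and it expected that bond to remain partly intact at the saddle point.

B: And the place of the saddle point along the path?

A: The forecaster judged bond breaking and bond making to be comparably advanced and the imine to be only partly formed. It concluded that the transition state would be central.

B: Now the calculation. How high is the climb?

A: Energies are given in electronic energy at M06-2X/def2-TZVP//B3LYP-D3(BJ)/def2-SVP in the gas phase, unless something else is named, and a barrier is counted from the minimum at the reactant end of the path. The climb comes out as a 90.2 kcal/mol barrier in electronic energy above the minimum at the reactant end of the path at M06-2X/def2-TZVP//B3LYP-D3(BJ)/def2-SVP in the gas phase. The blind forecast of 55.0 kcal/mol for the barrier in electronic energy above the minimum at the reactant end of the path at M06-2X/def2-TZVP//B3LYP-D3(BJ)/def2-SVP in the gas phase was 35.2 kcal/mol too low.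

B: And the balance of the whole step?

A: The step carries a reaction energy of 9.8 kcal/mol in electronic energy between the minima at the two ends of the path at M06-2X/def2-TZVP//B3LYP-D3(BJ)/def2-SVP in the gas phase.

B: Turn to the geometry. What happens between the methyl carbon and its old nitrogen?

A: The optimised structures have C1-N9 measuring 1.45 Å at the reactant end of the path and C1-N9 measuring 2.25 Å at the transition state. The forecast of 2.15 Å for C1-N9 was 0.10 Å too short, which counts as a hit.

B: And the link from the central carbon to the hydrazine nitrogen?

A: Here the calculation has C4-N3 measuring 1.47 Å at the reactant end of the path and C4-N3 measuring 1.53 Å at the transition state. The forecast of 1.95 Å for C4-N3 was 0.42 Å too long.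

B: What does the motion across the saddle point look like?

A: The saddle point has a single imaginary frequency of 485i cm-1. Of the stretching of the three forming and breaking bonds in the imaginary mode, C1-N3 makes up 50%. Of the stretching of the three forming and breaking bonds in the imaginary mode, C1-N9 makes up 44%. Of the stretching of the three forming and breaking bonds in the imaginary mode, C4-N3 makes up 6%.

B: How far has each bond come at that point?

A: By bond order is meant the Wiberg bond order in the IAO basis, by charge the IAO charge, at B3LYP-D3(BJ)/def2-SVP. The computed values are a C1-N3 bond order of 0.46 at the transition state, a C1-N9 bond order of 0.42 and a C4-N3 bond order of 0.85. C1-N3 has covered 45% of the way to its product bond order. C1-N9 has covered 59% of the way to its product bond order. C4-N3 has covered 12% of the way to its product bond order.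

B: And over the three bonds as a group?

A: The three forming and breaking bonds have made 39% of their change in bond order on average. The path has a single stage. The blind forecast that the transition state would be central does not hold: the saddle point is early.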